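The forecaster thought of a linear dipole facing a double bond as soon as it saw the two structures. The step is drawn as `COC(=O)[C:7]#[N+:3][S-:4].CC(C)C(=O)[CH:2]=[CH2:5]>>COC(=O)[C:7]1=[N:3][S:4][C@@H:2](C(=O)C(C)C)[CH2:5]1`. The step drawn here, read from left to right, is a 1,3-dipolar cycloaddition of a nitrile sulfide to an alkene. Partner A is `COC(=O)[C:7]#[N+:3][S-:4]`, which bears N3, S4 and C7, and partner B is `[CH2:5]=[CH:2]C(=O)C(C)C`, which bears C2 and C5. In partner A, N3 stands between C7 and S4, with a formal positive charge on N3 and a formal negative charge on S4. The ester group is attached to C7. In partner B, C2 and C5 are joined by the double bond of the alkene. C5 is the terminal methylene end, and C2 carries the carbonyl group of the ketone, whose other side bears the isopropyl group. Two bonds form, C7-C5 and S4-C2. The product is drawn as a five-membered ring. In that ring, C7-N3 is drawn as a double bond and C5-C2 as a single bond, while C2 is a stereocentre.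

The forecaster reasoned that a nitrile sulfide would be a high-energy dipole, readily consumed. It expected a low-lying acceptor orbital on the alkene to ease the addition. It also thought that the groups on both partners would blunt the match of donor and acceptor, and it judged the height of the barrier from these two opposing pulls. For the new bonds the forecaster pictured lengths still long against their final values, which should place the transition state on the early side. It expected the large radius of sulfur to keep S4-C2 the longer of the two.

In the calculation, the path has a single stage. The optimised saddle point has C7-C5 at 2.25 Å at the transition state, and the forecast of 2.20 Å for C7-C5 came out 0.05 Å too short, which counts as a hit. At the sulfur end the same structure has S4-C2 at 2.92 Å; the forecast of 2.50 Å for S4-C2 came out 0.42 Å too short. The finished ring has C7-C5 at 1.52 Å at the product end of the path and S4-C2 at 1.88 Å.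

How far have the new bonds come at the saddle point? For this question and for the atoms, the charges are IAO charges and the bond orders are of Wiberg's kind, in the IAO basis, at B3LYP-D3(BJ)/def2-SVP. The structure carries C7-C5 with a bond order of 0.26 at the transition state and S4-C2 with a bond order of 0.16. Among the bonds already present, it has C7-N3 with a bond order of 2.14 and C5-C2 with a bond order of 1.66. C7-C5 stands at 26% of its change in bond order, and S4-C2 stands at 17% of its change in bond order. On average the two forming bonds stand at 21% of their change in bond order. The blind forecast that the transition state would be early holds: the transition state is early.

What happens to the charge on the way to this point? Between the two molecules, partner A has given up 0.05 e of charge at the transition state, and partner B has taken up 0.05 e of charge at the transition state. On the sulfur atom the path leads from a charge of -0.04 e on S4 at the reactant end of the path to a charge of 0.09 e on S4 at the transition state. On the methylene end it leads from a charge of -0.22 e on C5 at the reactant end of the path to a charge of -0.26 e on C5 at the transition state.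

The frontier orbitals of the separate molecules are the next thing to look at. The calculation places the HOMO of partner A at -6.5 eV at B3LYP-D3(BJ)/def2-SVP and the LUMO of partner A at -2.4 eV at B3LYP-D3(BJ)/def2-SVP. Beside these stand the HOMO of partner B at -6.8 eV at B3LYP-D3(BJ)/def2-SVP and the LUMO of partner B at -1.7 eV at B3LYP-D3(BJ)/def2-SVP. The gap from the HOMO of partner B to the LUMO of partner A at B3LYP-D3(BJ)/def2-SVP, 4.4 eV, is smaller than the gap from the HOMO of partner A to the LUMO of partner B at B3LYP-D3(BJ)/def2-SVP, 4.8 eV.

How high is the step? For the energies that answer this, the level is ωB97M-V/def2-TZVP//B3LYP-D3(BJ)/def2-SVP in the gas phase and the energies are given in electronic energy with zero-point energy, unless something else is named; a barrier is counted from the complex of the two partners. As to the price of bending the molecules into the saddle-point geometry, the electronic distortion energy of partner A at B3LYP-D3(BJ)/def2-SVP in the gas phase, 9.5 kcal/mol, is larger than that of partner B, 2.5 kcal/mol. Against this price stands an electronic interaction energy of -15.2 kcal/mol between the two distorted partners at the transition state at B3LYP-D3(BJ)/def2-SVP in the gas phase. The step as a whole has a -47.0 kcal/mol reaction energy in electronic energy with zero-point energy between the minima at the two ends of the path at ωB97M-V/def2-TZVP//B3LYP-D3(BJ)/def2-SVP in the gas phase. The saddle point itself poses a barrier in electronic energy with zero-point energy above the complex of the two partners at ωB97M-V/def2-TZVP//B3LYP-D3(BJ)/def2-SVP in the gas phase that comes to 10.0 kcal/mol. The blind forecast of 12.0 kcal/mol for the barrier in electronic energy with zero-point energy above the complex of the two partners at ωB97M-V/def2-TZVP//B3LYP-D3(BJ)/def2-SVP in the gas phase came out 2.0 kcal/mol too high, which counts as a hit.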